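Note to self on one cycloaddition, forecast first and calculation second. The forecaster could see the structures, the bonds that change, the level, the medium and what was asked; it could see no number of the calculation. The step as drawn is `Clc1ccc([C:8]#[N+:1][S-:2])cc1.CC(=O)O[CH:5]=[CH2:4]>>CC(=O)O[C@@H:5]1[S:2][N:1]=[C:8](c2ccc(Cl)cc2)[CH2:4]1`. The step drawn here, read from left to right, is a 1,3-dipolar cycloaddition of a nitrile sulfide to an alkene. Partner A is `[S-:2][N+:1]#[C:8]c1ccc(Cl)cc1`, which bears N1, S2 and C8, and partner B is `[CH2:4]=[CH:5]OC(C)=O`, which bears C4 and C5.

Reading the drawing: in partner A, C8 carries the chlorine-bearing aryl ring and is triple-bonded to N1, N1 carries the formal positive charge, and S2 carries the formal negative charge. In partner B, the ester oxygen sits on C5, and C4 is the methylene end of the double bond. Two bonds form, C8-C4 and S2-C5. The product holds a five-membered ring with one sulfur and one nitrogen in it. In that ring C5 keeps the ester oxygen, and C8 keeps its aryl ring and is doubly bonded to N1.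

The forecaster reasoned that the ester oxygen would polarize the double bond of partner B. It expected C4 to be the electron-rich end and C8 to be the electrophilic end of the dipole. The forecaster pictured these two atoms drawn into a close contact at the transition state. It reasoned that a second-row atom like S2 would make long bonds. A partly formed S2-C5 contact should then be long in absolute terms. The forecaster pictured a high-energy dipole closing to a stable ring, and it expected an early transition state with the dipole still nearly linear. The free-energy barrier would carry an entropic cost from uniting two molecules. The forecaster expected the matched pairing to ease the electronic part.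

Now the calculation, starting with the two new contacts. The saddle point has a C8-C4 distance of 2.24 Å at the transition state. The forecast of 2.15 Å for C8-C4 was 0.09 Å too short, which counts as a hit. On the sulfur side the optimised structure has an S2-C5 distance of 2.81 Å. The forecast of 2.60 Å for S2-C5 was 0.21 Å too short. For scale, the product end of the path has a C8-C4 distance of 1.52 Å at the product end of the path and an S2-C5 distance of 1.85 Å.

How far have the new bonds come at the saddle point? The charges are IAO charges and the bond orders are of Wiberg's kind, in the IAO basis, at B3LYP-D3(BJ)/def2-SVP. The structure carries a bond order of 0.29 for C8-C4 at the transition state and a bond order of 0.22 for S2-C5. On the old multiple bonds it has a bond order of 2.11 for C8-N1 and a bond order of 1.62 for C4-C5. C8-C4 has covered 29% of the way to its product bond order, and S2-C5 has covered 23% of the way to its product bond order. On average the two forming bonds stand at 26% of their change in bond order. The blind forecast that the transition state would be early holds: the saddle point is early. Along the path the bonds change in one stage. The partners themselves carry a net charge of -0.02 e on partner A at the transition state and a net charge of 0.02 e on partner B at the transition state.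

Energies come last. What follows is free energy (low modes after Grimme, 1 atm) at M06-2X/def2-TZVP on geometries from B3LYP-D3(BJ)/def2-SVP in the gas phase wherever nothing else is named, with each barrier counted from the separated molecules. The frontier orbitals open this part. Partner A has the HOMO of partner A at -5.8 eV at B3LYP-D3(BJ)/def2-SVP and the LUMO of partner A at -2.1 eV at B3LYP-D3(BJ)/def2-SVP. Partner B has the HOMO of partner B at -7.0 eV at B3LYP-D3(BJ)/def2-SVP and the LUMO of partner B at -0.5 eV at B3LYP-D3(BJ)/def2-SVP. Pairing them across the two molecules, the gap from the HOMO of partner A to the LUMO of partner B at B3LYP-D3(BJ)/def2-SVP, 5.4 eV, is larger than the gap from the HOMO of partner B to the LUMO of partner A at B3LYP-D3(BJ)/def2-SVP, 4.8 eV.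

The step as a whole comes to a reaction energy of -30.4 kcal/mol in free energy (low modes after Grimme, 1 atm) between the separate, relaxed molecules of the two sides at M06-2X/def2-TZVP//B3LYP-D3(BJ)/def2-SVP in the gas phase. Then the price of reaching the saddle point, split by partner: the 14.3 kcal/mol of electronic energy to distort partner A, the 4.1 kcal/mol of electronic energy to distort partner B and the electronic interaction energy of -14.9 kcal/mol between them add up to the barrier of 3.5 kcal/mol in electronic energy above the separated molecules at B3LYP-D3(BJ)/def2-SVP in the gas phase. In free energy the climb comes out as a barrier of 23.7 kcal/mol in free energy (low modes after Grimme, 1 atm) above the separated molecules at M06-2X/def2-TZVP//B3LYP-D3(BJ)/def2-SVP in the gas phase. The blind forecast of 21.0 kcal/mol for the barrier in free energy (low modes after Grimme, 1 atm) above the separated molecules at M06-2X/def2-TZVP//B3LYP-D3(BJ)/def2-SVP in the gas phase was 2.7 kcal/mol too low.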